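`CC(=O)[C:2]#[N+:4][O-:8].CC(=O)O[CH:6]=[CH2:7]`

The bonds change in a ring of five atoms: C2, N4 and O8 from `CC(=O)[C:2]#[N+:4][O-:8]`, and C6 and C7 from `CC(=O)O[CH:6]=[CH2:7]`. In the nitrile oxide, C2 carries an acetyl group and is triply bonded to N4, which bears the formal positive charge; O8 is the terminal oxygen with the formal negative charge. In the vinyl acetate, C6 carries the acetoxy group and C7 is the methylene end.

What has to happen to reach `CC(=O)O[C@H:6]1[C:2](C(C)=O)=[N:4][O:8][CH2:7]1`? Two bonds form. C2-C6 forms between the carbon end of the nitrile oxide and the carbon that holds the acetoxy group. O8-C7 forms between the oxygen end and the methylene carbon. Within the ring, C6-C7 drops to a single bond, and the triple bond between C2 and N4 is drawn as a double bond in the product. The product ring is a five-membered heterocycle with the acetyl group and the acetoxy group on neighbouring carbons.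

Three questions are open. Where do the atoms of the two new bonds stand at the start of the stretch, and what is the energy there? How high is the barrier, and where on the path does the transition state lie? Where is each new bond at the midpoint of its change?

Two conventions are needed for the answers. For the energies, barriers are counted from the complex of the two partners; unless something else is named they are given in electronic energy, in the gas phase, at B3LYP-D3(BJ)/def2-SVP. For the bonds, by bond order is meant the Wiberg bond order in the IAO basis, by charge the IAO charge.

Look at the two gaps across which the partners face each other, from C2 to C6 and from O8 to C7. In the calculation, at 2% of the stretch of the path in which the bonds change the electronic energy at B3LYP-D3(BJ)/def2-SVP in the gas phase is 11.1 kcal/mol above the complex of the two partners, with C2-C6 at 2.57 Å (bond order 0.06), O8-C7 at 2.57 Å (0.05).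

Next comes the top of the profile. The calculation finds a barrier in electronic energy above the complex of the two partners at B3LYP-D3(BJ)/def2-SVP in the gas phase that comes to 19.3 kcal/mol. A single-point energy on the same geometries yields a barrier in electronic energy above the complex of the two partners at ωB97M-V/def2-TZVP//B3LYP-D3(BJ)/def2-SVP in the gas phase that comes to 22.0 kcal/mol.

Where on the path is that top? On the computed path, the transition state lies at 38% of the stretch of the path in which the bonds change. As for its character, judged by how far the bond changes have come, the transition state is early.

Does anything interrupt the path between the two ends? According to the computed profile, the path has a single stage.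

Now the two new bonds, each by its own midpoint. For the carbon-carbon bond, C2-C6 is half changed at 49% of the stretch of the path in which the bonds change. For the carbon-oxygen bond, O8-C7 is half changed at 56% of that stretch.

What remains is the side beyond the transition state, where the same two distances and the energy are again the things to look at. There, at 77% of the stretch of the path in which the bonds change the electronic energy at B3LYP-D3(BJ)/def2-SVP in the gas phase is 1.3 kcal/mol below the complex of the two partners, with C2-C6 at 1.75 Å (bond order 0.83), O8-C7 at 1.87 Å (0.69).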